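Which bonds change in this reaction, between which atoms, and how high is its barrier? As drawn, `N#Cc1cccc(/[CH:8]=[CH:5]/[CH2:6][SiH3:9])c1>>N#Cc1cccc([C@@H:8]([CH:5]=[CH2:6])[SiH3:9])c1` carries a silyl group on the methylene carbon C6 and an aromatic ring on the alkene carbon C8. The step drawn here, read from left to right, is a 1,3-silyl shift of an allylsilane.

The silyl group is Si9 with its three hydrogens, and the one carbon bonded to Si9 in the reactant is C6. C6 bears two hydrogens and is joined by a single bond to C5. C5 bears one hydrogen and is joined by a double bond to C8, which bears one hydrogen and the aromatic ring. The double bond is drawn trans. C6, C5 and C8 make up the allyl unit, and Si9 is the fourth reacting atom. The aromatic ring is a six-membered benzene ring with a cyano group meta to the ring carbon that bears C8. Neither the ring nor the cyano group carries a label, and neither takes part in any bond change.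

Four bonds change, and all of them lie among the labelled atoms. Si9-C6 breaks, and Si9-C8 forms. C6-C5 rises to a double bond, and C5-C8 drops to a single bond. One bond to silicon is lost and one is made, at the opposite end of the allyl unit. What is new in the product `[CH2:6]=[CH:5][C@@H:8]([SiH3:9])c1cccc(C#N)c1` is a saturated C8 bearing Si9, the aromatic ring, C5 and one hydrogen: four different groups, drawn as one configuration. C5 and C6 now form a terminal vinyl group.

In this class one molecule passes through the saddle point; level, geometries and harmonic frequencies: B3LYP-D3(BJ)/def2-SVP, gas phase; both barriers count from the reactant at its lowest located minimum. Added here is the change in zero-point energy, the energy that a molecule's vibrations keep even at absolute zero. This reaction's barrier: 47.6 kcal/mol in electronic energy, 46.6 kcal/mol with zero-point energy; the correction is -1.0 kcal/mol. 145 reactions counted for the class: a median correction of -1.1 kcal/mol, four in five between -1.3 kcal/mol and -0.9 kcal/mol. Among these reactions a correction of -1.1 kcal/mol brought the electronic barrier to the one with zero-point energy, within a margin of 0.2 kcal/mol, in at least four cases in five. Here: 46.5 kcal/mol with the median correction, 46.6 kcal/mol by the calculation: 0.1 kcal/mol apart, inside the margin.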